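`C[C:8](=[CH2:6])[CH-:7][N+:4]#[C:1]c1cccc(Cl)c1`

A meta-chlorophenyl group sits on C1 and two hydrogens sit on C6 in the reaction as drawn: `C[C:8](=[CH2:6])[CH-:7][N+:4]#[C:1]c1cccc(Cl)c1>>C[C:8]1=[CH:7][N:4]=[C:1](c2cccc(Cl)c2)[CH2:6]1`. As drawn, from left to right, this step is a 1,5-electrocyclisation of a C-vinyl nitrile ylide.

What is the molecule on the left? It is an open chain that runs from C1 through N4, C7 and C8 to C6, with the meta-chlorophenyl group at one end and a methylene end at the other. N4 carries a formal positive charge and C7, which bears one hydrogen, carries a formal negative charge. C8 bears a methyl group and is doubly bonded to C6, while C1-N4 is a triple bond.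

What is the molecule on the right? It is a five-membered ring with one nitrogen atom and two double bonds, and it has no formal charges.

Which bonds are new, and which are gone? C1-C6 forms and closes the ring, and no bond breaks as drawn. C1-N4, triple on the left, is double on the right. C8-C6 drops to a single bond. C7-C8 rises to a double bond.

What do the two ends of the new bond carry on the right? C1 has the meta-chlorophenyl group, N4 and C6 as neighbours. C6 has C1, C8 and its two hydrogens.

Both levels are run on one set of geometries, from B3LYP-D3(BJ)/def2-SVP; a reaction energy is the difference between the reactant and the product, each at its lowest located minimum; the energies are electronic, in the gas phase.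

From B3LYP-D3(BJ)/def2-SVP to B3LYP-D3(BJ)/def2-TZVP this step's reaction energy goes from -42.9 kcal/mol to -41.1 kcal/mol: a shift of +1.8 kcal/mol.

Among the 99 steps counted for this class, the same change of level shifts the reaction energy by +1.2 kcal/mol in the median, by +0.6 kcal/mol to +1.9 kcal/mol in eight of ten; this step is among those counted and lies inside that span.

For a further step in this class, add 1.2 kcal/mol to the value at B3LYP-D3(BJ)/def2-SVP, and the result estimates that step's reaction energy at B3LYP-D3(BJ)/def2-TZVP, allowing 0.7 kcal/mol, that span's farthest reach from its median; it is the shift's spread that the margin measures: how near either level comes to the true value is another matter.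

This step by the rule: -42.9 kcal/mol plus 1.2 kcal/mol comes to -41.7 kcal/mol; the value computed at B3LYP-D3(BJ)/def2-TZVP is -41.1 kcal/mol, a gap of 0.6 kcal/mol, inside the margin. B3LYP-D3(BJ)/def2-TZVP puts this step's reaction energy too high: on the same geometries ωB97M-V/def2-TZVP gives -50.4 kcal/mol.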